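`Br/[CH:7]=[CH:9]/[CH:6]=[CH2:3].Fc1cc(F)cc(C[CH:8]=[O:5])c1`

Look first at what sits on the reacting atoms. Bromine sits on C7, one end of the four-carbon chain C7, C9, C6, C3, and the other end, C3, is a bare methylene end. C8 is an aldehyde carbon, double-bonded to O5, and a methylene group links it to a ring with two fluorines. Here is the step as drawn: `Br/[CH:7]=[CH:9]/[CH:6]=[CH2:3].Fc1cc(F)cc(C[CH:8]=[O:5])c1>>Fc1cc(F)cc(C[C@H:8]2[CH2:3][CH:6]=[CH:9][C@@H:7](Br)[O:5]2)c1`. As drawn, from left to right, this step is a hetero-Diels-Alder reaction of a diene with a heterodienophile. Two bonds form, C3-C8 and C7-O5, and they close a ring of six atoms. C8-O5 drops to a single bond. C3-C6 drops to a single bond, C9-C7 drops to a single bond, and C6-C9 rises to a double bond.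

What would you expect from these structures alone? The forecaster reasoned that an aldehyde was a poor partner for a diene with no Lewis acid present. It thought the diene had no strong activating donor. The forecaster judged the fluorinated ring too remote from C8 to lower the carbonyl's orbital much. The forecaster expected a barrier above that of a simple all-carbon cycloaddition. For the energy of the whole step, the forecaster reasoned that two pi bonds were traded for two sigma bonds. It thought the strong carbon-oxygen double bond would make the gain smaller than in a hydrocarbon cycloaddition. The forecaster expected a downhill step.

So how high is the climb? Unless something else is named, an energy here is an electronic energy at ωB97M-V/def2-TZVP on geometries from B3LYP-D3(BJ)/def2-SVP in the gas phase and a barrier is counted from the separated molecules. The calculation gives a 22.1 kcal/mol barrier at ωB97M-V/def2-TZVP//B3LYP-D3(BJ)/def2-SVP in the gas phase, in electronic energy, above the separated molecules. On the height of this saddle point, the blind forecast of 27.0 kcal/mol for the barrier in electronic energy above the separated molecules at ωB97M-V/def2-TZVP//B3LYP-D3(BJ)/def2-SVP in the gas phase lies 4.9 kcal/mol over the calculated value.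

What happens when you change the kind of energy? With zero-point energy you get a 24.5 kcal/mol barrier at ωB97M-V/def2-TZVP//B3LYP-D3(BJ)/def2-SVP in the gas phase, in electronic energy with zero-point energy, above the separated molecules. Enthalpy gives a 23.4 kcal/mol barrier at ωB97M-V/def2-TZVP//B3LYP-D3(BJ)/def2-SVP in the gas phase, in enthalpy, above the separated molecules. Free energy brings a 39.1 kcal/mol barrier at ωB97M-V/def2-TZVP//B3LYP-D3(BJ)/def2-SVP in the gas phase, in free energy (harmonic, 1 atm), above the separated molecules. Treat the low modes after Grimme and you get a 39.8 kcal/mol barrier at ωB97M-V/def2-TZVP//B3LYP-D3(BJ)/def2-SVP in the gas phase, in free energy (low modes after Grimme, 1 atm), above the separated molecules.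

The standard state of a free energy is the reference at which every species is counted, and for dissolved molecules that reference is a fixed concentration in place of a fixed pressure. With that reference you find a 37.2 kcal/mol barrier at ωB97M-V/def2-TZVP//B3LYP-D3(BJ)/def2-SVP in the gas phase, in free energy (harmonic, 1 M), above the separated molecules. The low-mode treatment then gives a 38.0 kcal/mol barrier at ωB97M-V/def2-TZVP//B3LYP-D3(BJ)/def2-SVP in the gas phase, in free energy (low modes after Grimme, 1 M), above the separated molecules.

Where does the count start? Start from the minimum that the two partners form at the reactant end of the path, and the calculation gives a 27.0 kcal/mol barrier at ωB97M-V/def2-TZVP//B3LYP-D3(BJ)/def2-SVP in the gas phase, in electronic energy, above the complex of the two partners. From that same zero, you get a 30.8 kcal/mol barrier at ωB97M-V/def2-TZVP//B3LYP-D3(BJ)/def2-SVP in the gas phase, in free energy (low modes after Grimme, 1 atm), above the complex of the two partners. How far apart do the two zeros lie? Counted from the complex of the two partners the barrier in electronic energy at B3LYP-D3(BJ)/def2-SVP in the gas phase is 7.9 kcal/mol higher than counted from the separated molecules. The depth of the complex is no sharp number here: in a double-zeta basis close partners borrow each other's basis functions, and that lowers both the complex and the transition state by a few kcal/mol against the separated molecules.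

And where does the step lead? The step shows a -22.5 kcal/mol reaction energy at B3LYP-D3(BJ)/def2-SVP in the gas phase, in electronic energy, between the minima at the two ends of the path. It also has a -23.3 kcal/mol reaction energy at ωB97M-V/def2-TZVP//B3LYP-D3(BJ)/def2-SVP in the gas phase, in electronic energy, between the minima at the two ends of the path. Its molecules show a -32.5 kcal/mol reaction energy at ωB97M-V/def2-TZVP//B3LYP-D3(BJ)/def2-SVP in the gas phase, in electronic energy, between the separate, relaxed molecules of the two sides. The blind forecast of -21.0 kcal/mol for the reaction energy in electronic energy between the separate, relaxed molecules of the two sides at ωB97M-V/def2-TZVP//B3LYP-D3(BJ)/def2-SVP in the gas phase lies 11.5 kcal/mol over the calculated value.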